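The reactant `CC/[CH:8]=[CH:9]/[O:2][CH2:7]/[CH:5]=[CH:3]/C` is an ether whose oxygen O2 links two unsaturated arms. On one side O2 is bonded directly to C9, which is drawn with a double bond to C8, and C8 bears an ethyl group. On the other side O2 is bonded to the methylene carbon C7, which is joined to C5, and C5 is drawn with a double bond to C3, the carbon that bears a methyl group. Both double bonds are drawn with the trans arrangement. Counted along the chain, the atoms C8, C9, O2, C7, C5 and C3 follow one another, so the two ends of this chain, C8 and C3, are the carbons that can meet.

The product `CC[C@@H:8]([C@@H:3](C)[CH:5]=[CH2:7])[CH:9]=[O:2]` shows what has happened. C8-C3 forms, and O2-C7 breaks. C9-O2 rises to a double bond, which gives the aldehyde group, and C7-C5 rises to a double bond, which gives the terminal vinyl group. C8-C9 drops to a single bond, and C5-C3 drops to a single bond. C8 and C3 are both stereocentres in the product, one with the ethyl group and one with the methyl group. At the saddle point the reacting atoms form a ring of six atoms, and its shape is a boat.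

The saddle point and the minima on both sides were optimised at B3LYP-D3(BJ)/def2-SVP in the gas phase, and every other level is a single point on those geometries. How high is the barrier of this step, and by how much does the number differ once the same structures are evaluated at another level? An energy needs a convention: barriers are counted from the reactant at its lowest located minimum; unless something else is named they are given in electronic energy, in the gas phase, at B3LYP-D3(BJ)/def2-SVP.

The shifts are taken with the geometry's own level as the starting point. With the dispersion term left out, in electronic energy in the gas phase, the change from B3LYP-D3(BJ)/def2-SVP to B3LYP/def2-SVP//B3LYP-D3(BJ)/def2-SVP raises the barrier, counted from the reactant at its lowest located minimum, by 4.3 kcal/mol. For the next level in the series, in electronic energy in the gas phase, the change from B3LYP-D3(BJ)/def2-SVP to ωB97X-D/def2-TZVP//B3LYP-D3(BJ)/def2-SVP raises the barrier, counted from the reactant at its lowest located minimum, by 6.1 kcal/mol. For the remaining level, in electronic energy in the gas phase, the change from B3LYP-D3(BJ)/def2-SVP to ωB97M-V/def2-TZVP//B3LYP-D3(BJ)/def2-SVP raises the barrier, counted from the reactant at its lowest located minimum, by 6.8 kcal/mol.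

The barriers themselves come in the same order. The geometry's own level yields a barrier of 30.2 kcal/mol in electronic energy above the reactant at its lowest located minimum at B3LYP-D3(BJ)/def2-SVP in the gas phase. The single point next in line has a barrier of 34.5 kcal/mol in electronic energy above the reactant at its lowest located minimum at B3LYP/def2-SVP//B3LYP-D3(BJ)/def2-SVP in the gas phase. Then comes a barrier of 36.3 kcal/mol in electronic energy above the reactant at its lowest located minimum at ωB97X-D/def2-TZVP//B3LYP-D3(BJ)/def2-SVP in the gas phase. The series closes with a barrier of 37.0 kcal/mol in electronic energy above the reactant at its lowest located minimum at ωB97M-V/def2-TZVP//B3LYP-D3(BJ)/def2-SVP in the gas phase.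

How do the two sides of the step lie relative to each other? The optimisation level itself shows a reaction energy in electronic energy between the separate, relaxed molecules of the two sides at B3LYP-D3(BJ)/def2-SVP in the gas phase that comes to -13.3 kcal/mol. The calculation then finds a reaction energy in electronic energy between the separate, relaxed molecules of the two sides at B3LYP/def2-SVP//B3LYP-D3(BJ)/def2-SVP in the gas phase that comes to -9.0 kcal/mol. The third entry is a reaction energy in electronic energy between the separate, relaxed molecules of the two sides at ωB97X-D/def2-TZVP//B3LYP-D3(BJ)/def2-SVP in the gas phase that comes to -15.1 kcal/mol. The fourth entry is a reaction energy in electronic energy between the separate, relaxed molecules of the two sides at ωB97M-V/def2-TZVP//B3LYP-D3(BJ)/def2-SVP in the gas phase that comes to -15.0 kcal/mol.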